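`[N-:7]=[N+:3]=[O:4].O=C(OCc1ccccc1)[CH:9]=[CH2:5]`

The ring of five reacting atoms at the saddle point, O4, N3, N7, C5 and C9, is assembled from two molecules in this reaction: `[N-:7]=[N+:3]=[O:4].O=C(OCc1ccccc1)[CH:9]=[CH2:5]>>O=C(OCc1ccccc1)[C@@H:9]1[O:4][N:3]=[N:7][CH2:5]1`. As drawn, from left to right, this step is a 1,3-dipolar cycloaddition of nitrous oxide to an alkene. One partner is nitrous oxide, `[N-:7]=[N+:3]=[O:4]`, a chain of three atoms that bears no hydrogen. N7 stands at one end of the chain and carries a formal negative charge. N3 stands in the middle, carries a formal positive charge and is drawn with a double bond to each neighbour. O4 stands at the other end and carries no formal charge. The other partner is benzyl acrylate, `O=C(OCc1ccccc1)[CH:9]=[CH2:5]`, whose alkene joins C9 and C5 by a double bond. C5 is the methylene end and bears two hydrogens and no other substituent. C9 bears one hydrogen and the ester group, attached through the carbonyl carbon. The single-bonded oxygen of that ester carries the benzyl group, a methylene linked to a phenyl ring. The carbonyl group and the benzyl group hold none of the reacting atoms. Two bonds form, one at each end of the nitrous oxide chain. O4 bonds to C9, the alkene carbon with the ester group, and O4-C9 is a new bond. N7 bonds to the methylene end, and N7-C5 is a new bond. O4-N3 drops to a single bond. C9-C5 drops to a single bond. The product, `O=C(OCc1ccccc1)[C@@H:9]1[O:4][N:3]=[N:7][CH2:5]1`, holds a new five-membered ring of C9, O4, N3, N7 and C5, with a double bond drawn between N3 and N7. The ester group stands on C9, now a stereocentre, and no atom of the product carries a formal charge. In this class two molecules meet at the saddle point; level, geometries and harmonic frequencies: B3LYP-D3(BJ)/def2-SVP; ideal gases, 298.15 K, 1 atm each; barriers count from the separated molecules. From electronic to Gibbs free energy a barrier adds three changes: zero-point energy, thermal enthalpy, and entropy times minus the temperature. A correction of +11.7 kcal/mol leads from 23.1 kcal/mol in electronic energy to 34.8 kcal/mol in free energy. Two molecules become one unit at the saddle point, so free motion turns into vibration: the entropy term alone comes to +11.5 kcal/mol. Four in five of 76 counted reactions of the class show a correction from +11.7 kcal/mol to +12.3 kcal/mol, median +12.0 kcal/mol; here it lies at the lower end of that range. What to try on a further reaction of the class: add 12.0 kcal/mol, allow a margin of 0.3 kcal/mol; at least four cases in five stayed inside that. Here: 35.1 kcal/mol by the sum, 34.8 kcal/mol by the calculation: 0.3 kcal/mol apart, inside the margin.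

How often such an estimate holds was counted on some computed cases of the class; for further cases it may hold less often.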